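Question: for the reaction `N=[CH2:1].C=[CH:5][N:6]([NH-:7])[CH:9]=[NH2+]>>[H]/N=[CH:1]\[CH:5]=C.N/[CH:9]=[N:6]\[NH2:7]`, say where on the path the transition state lies, in which order the four bonds change, and how high the barrier is.

Answer. Start with the groups around the reacting atoms. In `N=[CH2:1]` the carbon C1 is doubly bonded to an imine nitrogen and carries two hydrogens, one of them H1. In `C=[CH:5][N:6]([NH-:7])[CH:9]=[NH2+]` the nitrogen N6 holds three groups: a vinyl group through C5, the negatively charged nitrogen N7, and the carbon C9, which is drawn with a double bond to a positively charged amino end. The products are `[H]/N=[CH:1]\[CH:5]=C` and `N/[CH:9]=[N:6]\[NH2:7]`. Comparing the two sides gives the list of changes. H1-C1 breaks and N7-H1 forms, so the hydrogen passes from the imine carbon to the anionic nitrogen. C1-C5 forms and N6-C5 breaks, so the vinyl group passes from N6 to C1. C9-N6 rises to a double bond, the bond from C9 to the amino end drops to a single bond, and the formal charges vanish. The reacting atoms C1, H1, N7, N6 and C5 form a ring of five atoms at the transition state.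

Three things are open. Does the hydrogen move while the vinyl group moves, or is one transfer done while the other waits? Where between the two ends does the energy peak? How high is that peak?

Two conventions are needed for what comes next. On energies, what follows is electronic energy at B3LYP-D3(BJ)/def2-SVP in the gas phase wherever nothing else is named, with each barrier counted from the complex of the two partners. On the bonding, the charges are IAO charges and the bond orders are of Wiberg's kind, in the IAO basis.

Look at the reactant end, with attention to the distance from H1 to N7 and from C1 to C5. In the optimised path, 1% into the stretch of the path in which the bonds change, the electronic energy at B3LYP-D3(BJ)/def2-SVP in the gas phase stands at 17.1 kcal/mol above the complex of the two partners; N7-H1 is 1.84 Å long (bond order 0.09), C1-C5 is 2.59 Å long (0.03), H1-C1 is 1.10 Å long (0.85), N6-C5 is 1.45 Å long (0.99).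

Now the order. For the hydrogen, along the path N7-H1 and H1-C1 change together. For the hydrogen against the new carbon-carbon bond, along the path N7-H1 changes before C1-C5. For the two bonds at C5, along the path C1-C5 changes before N6-C5. Does any of this divide the path into separate parts? The calculation finds that the path runs in one stage.

Where is the peak? On this path the transition state comes at 22% of the stretch of the path in which the bonds change. What do the bonds at C5 look like close to that place? There, 26% into the stretch of the path in which the bonds change, the electronic energy at B3LYP-D3(BJ)/def2-SVP in the gas phase stands at 41.8 kcal/mol above the complex of the two partners; N7-H1 is 1.07 Å long (bond order 0.72), C1-C5 is 2.26 Å long (0.32), H1-C1 is 1.79 Å long (0.18), N6-C5 is 1.47 Å long (0.92).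

The height of the peak comes out as a barrier in electronic energy above the complex of the two partners at B3LYP-D3(BJ)/def2-SVP in the gas phase that comes to 42.1 kcal/mol. A single-point energy on the same geometries yields a barrier in electronic energy above the complex of the two partners at ωB97M-V/def2-TZVP//B3LYP-D3(BJ)/def2-SVP in the gas phase that comes to 45.1 kcal/mol.

What remains is the product end, where the bond to watch is the one between N6 and the departing vinyl carbon. At that end, 100% into the stretch of the path in which the bonds change, the electronic energy at B3LYP-D3(BJ)/def2-SVP in the gas phase stands at 7.6 kcal/mol below the complex of the two partners; N7-H1 is 1.02 Å long (bond order 0.91), C1-C5 is 1.49 Å long (1.03), H1-C1 is 2.75 Å long (0.00), N6-C5 is 2.04 Å long (0.22).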